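`CCC[N+:1](=[CH2:6])[B-:7](F)(F)[CH2:8]/[CH:4]=[CH:3]/C`

How strongly does the barrier of this rearrangement respond to a single change on N1, a propyl group replaced by an isopropyl group?

The propyl member is drawn as `CCC[N+:1](=[CH2:6])[B-:7](F)(F)[CH2:8]/[CH:4]=[CH:3]/C>>CCC[N:1]([CH2:6][C@@H:3](C)[CH:4]=[CH2:8])[B:7](F)F`, and the isopropyl member starts from `[CH2:6]=[N+:1](C(C)C)[B-:7](F)(F)[CH2:8]/[CH:4]=[CH:3]/C`. Both reactants carry a positively charged N1, joined by a double bond to the methylene carbon C6 and by a single bond to a negatively charged B7. B7 bears two fluorines and C8. C8 is joined to C4, and C4 is double-bonded to C3, which bears a methyl group. In this step C3-C6 forms and C8-B7 breaks. C4-C8 rises to a double bond, C3-C4 drops to a single bond and N1-C6 drops to a single bond. The propyl product, `[CH2:8]=[CH:4][C@H:3](C)[CH2:6][N:1](CCC)[B:7](F)F`, keeps B7 on N1 with its two fluorines.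

The varied group sits on N1. That atom belongs to neither of the two bonds named, and it is the direct neighbour of C6 on the forming side and of B7 on the breaking side. Does the barrier move between the members, and in which direction? Which bond shows a difference at the saddle point? Does the end of the step differ as well?

The barrier comes first among these questions. Energies are given in electronic energy at ωB97M-V/def2-TZVP//B3LYP-D3(BJ)/def2-SVP in the gas phase and a barrier is counted from the reactant at its lowest located minimum, unless something else is named. In the calculation, from the isopropyl member to the propyl member the barrier in electronic energy above the reactant at its lowest located minimum at ωB97M-V/def2-TZVP//B3LYP-D3(BJ)/def2-SVP in the gas phase goes down by 2.9 kcal/mol, from 18.7 kcal/mol to 15.8 kcal/mol.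

Now the saddle point of each member. In each, the reacting atoms form a ring of six atoms in a boat shape. C8-B7 is the bond that breaks at B7, the neighbour of N1 on that side. How long is it at each saddle point? The isopropyl member has a C8-B7 distance of 1.97 Å at the transition state of the isopropyl member, and the propyl member has a C8-B7 distance of 1.94 Å at the transition state of the propyl member.

Does the new bond C3-C6 differ, and do the charges on the reacting atoms? By bond order is meant the Wiberg bond order in the IAO basis, by charge the IAO charge, at B3LYP-D3(BJ)/def2-SVP. For those quantities, the two members are about the same in the C3-C6 distance, the charge on C3, the charge on C8, the charge on B7 and the charge on C6, all at the transition state.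

How evenly do the two bonds change within one member? C8-B7 and C3-C6 are about equally far along at the transition state of the isopropyl member, and at the transition state of the propyl member, C3-C6 and C8-B7 are about equally far along. On the path, the transition state is central in both members.

Where does each step end? As computed, the reaction energy in electronic energy between the reactant and the product, each at its lowest located minimum at ωB97M-V/def2-TZVP//B3LYP-D3(BJ)/def2-SVP in the gas phase for the propyl member, -25.0 kcal/mol, is lower than that for the isopropyl member, -23.0 kcal/mol.

A second comparison of the barriers stands beside the first: the barrier in electronic energy above the reactant at its lowest located minimum at B3LYP-D3(BJ)/def2-SVP in the gas phase for the propyl member, 11.6 kcal/mol, is lower than that for the isopropyl member, 14.1 kcal/mol.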